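Notes to self on the methanol loss from `CNNC(C)(C)OC`. What the forecaster could see: the drawn structures, the list of bonds that change, the method and the medium. What it could not see: any length, any energy, any bond order from the calculation.

The structures first. The labelled reaction is `C[O:6][C:5](C)(C)[NH:4][NH:1]C>>C/[N:1]=[NH+:4]/[C-:5](C)C.C[OH:6]`. C5 carries two methyl groups, the methoxy oxygen O6 and the nitrogen N4. N4 is bonded to N1, which carries a methyl group and H1. To get to `C/[N:1]=[NH+:4]/[C-:5](C)C` and `C[OH:6]`, C5-O6 breaks, N1-H1 breaks and O6-H1 forms. The hydrogen therefore goes from the outer nitrogen over to the methoxy oxygen, and methanol leaves.

Now the reasoning from the structures alone. The forecaster pictured a tight cyclic hydrogen transfer, and it expected the bent passage of the hydrogen to cost energy. The forecaster reasoned that the two methyl groups on the carbon and the lone pair on the neighbouring nitrogen would help the methoxy group to leave, so it expected the carbon-oxygen cleavage to be the driving event. The oxygen was thought to become basic only as that bond lengthens, so the hydrogen transfer should trail the heavy-atom motion. The forecaster argued that the charge-separated product would be costly to make with no solvent around it, and it concluded that the saddle point should lie toward the product side. From a cramped hydrogen transfer that makes separated charges it expected a high barrier. For the geometry it expected a clearly stretched carbon-oxygen bond and a visibly extended bond from nitrogen to hydrogen.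

On to the calculated geometry, bond by bond. The leaving-group bond starts from a C5-O6 distance of 1.44 Å at the reactant end of the path, and the optimised saddle point has a C5-O6 distance of 2.40 Å at the transition state. The forecast of 2.05 Å for C5-O6 is 0.35 Å shorter than the calculated value. The bond that gives up the hydrogen starts from an N1-H1 distance of 1.02 Å at the reactant end of the path and shows an N1-H1 distance of 1.14 Å at the transition state. On this length, the forecast of 1.35 Å for N1-H1 is 0.21 Å longer than the calculated value. The new bond to oxygen shows an O6-H1 distance of 1.44 Å, against an O6-H1 distance of 0.99 Å at the product end of the path.

How far has each bond come? A convention to fix before that: the charges are IAO charges and the bond orders are of Wiberg's kind, in the IAO basis, at B3LYP-D3(BJ)/def2-SVP. C5-O6 stands at 82% of its change in bond order at the transition state. N1-H1 stands at 37% of its change in bond order, and O6-H1 stands at 38% of its change in bond order. The computed path adds that along the path C5-O6 changes before N1-H1, and that along the path O6-H1 and N1-H1 change together. One bond on the list is still open. The saddle point has C5-N4 with a bond order of 1.49 at the transition state. For the oxygen, the numbers to remember are O6 with a charge of -0.43 e at the reactant end of the path and O6 with a charge of -0.68 e at the transition state. Averaged over the set, the three forming and breaking bonds have made 52% of their change in bond order on average. Where that puts the saddle point: the blind forecast that the transition state would be late does not hold: the saddle point is central.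

The vibration at the saddle point is worth a line too. There is a single imaginary frequency of 485i cm-1, and of the stretching of the three forming and breaking bonds in the imaginary mode, O6-H1 makes up 70%.

Energies come at the end. The convention for them: barriers are counted from the minimum at the reactant end of the path; unless something else is named they are given in electronic energy, in the gas phase, at ωB97M-V/def2-TZVP//B3LYP-D3(BJ)/def2-SVP. From end to end the calculation finds a reaction energy in electronic energy between the minima at the two ends of the path at ωB97M-V/def2-TZVP//B3LYP-D3(BJ)/def2-SVP in the gas phase that comes to 23.9 kcal/mol. The climb to the saddle point is a barrier of 43.4 kcal/mol in electronic energy above the minimum at the reactant end of the path at ωB97M-V/def2-TZVP//B3LYP-D3(BJ)/def2-SVP in the gas phase. The blind forecast of 42.0 kcal/mol for the barrier in electronic energy above the minimum at the reactant end of the path at ωB97M-V/def2-TZVP//B3LYP-D3(BJ)/def2-SVP in the gas phase lies 1.4 kcal/mol under the calculated value and counts as a hit.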